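A: How far has the one new bond come when this molecule reaches its transition state? The step as drawn is `CCC(=O)[C:1](/[CH:10]=[CH:3]\[CH:9]=[CH2:2])=[C:5]=[O:8]>>CCC(=O)[C:1]1=[CH:10][CH:3]=[CH:9][CH2:2][C:5]1=[O:8]`.

B: Name the step, then read the drawing for me.

A: As drawn, from left to right, this step is a six-electron ring closure of a dienylketene to a cyclohexa-2,4-dienone.

B: Which bond forms, and between which atoms?

A: C5-C2 forms. C5 is the central carbon of the ketene unit, bonded to O8 and C1, and C2 is the methylene end of the chain.

B: What comes of that closure?

A: The product as drawn holds a six-membered ring.

B: And the other bonds of the drawing?

A: C1-C10 rises to a double bond, and C3-C9 rises to a double bond. C5-C1, C10-C3 and C9-C2 each drop to a single bond. C1 also carries the propanoyl group, right beside the reacting carbon C5.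

B: How long is the new bond at the saddle point, and how far along is it?

A: The bond orders are of Wiberg's kind, in the IAO basis and the charges are IAO charges, at B3LYP-D3(BJ)/def2-SVP. The optimised structure has C5-C2 at 2.19 Å at the transition state, set against C5-C2 at 1.53 Å at the product end of the path. The new link carries a bond order of 0.30 for C5-C2 at the transition state, and C5-C2 has covered 29% of the way to its product bond order.

B: Where does that place the transition state between reactant and product?

A: This is an early transition state.

B: What do the chain's drawn double bonds show at that point?

A: The calculation finds a bond order of 1.61 for C10-C3 at the transition state and a bond order of 1.60 for C9-C2. The bonds on their way to double bonds have a bond order of 1.20 for C1-C10 and a bond order of 1.24 for C3-C9.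

B: How do the charges on the two reacting carbons stand?

A: C5 has a charge of 0.46 e on C5 at the reactant end of the path and a charge of 0.40 e on C5 at the transition state. C2 has a charge of -0.29 e on C2 at the reactant end of the path and a charge of -0.32 e on C2 at the transition state.

B: Does any intermediate lie along the way?

A: The path has a single stage.

B: How high is the climb?

A: What follows is free energy (low modes after Grimme, 1 M) at ωB97M-V/def2-TZVP on geometries from B3LYP-D3(BJ)/def2-SVP in the gas phase wherever nothing else is named, with each barrier counted from the reactant at its lowest located minimum. The ring closure needs a barrier of 14.8 kcal/mol in free energy (low modes after Grimme, 1 M) above the reactant at its lowest located minimum at ωB97M-V/def2-TZVP//B3LYP-D3(BJ)/def2-SVP in the gas phase.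

B: Where does the step end?

A: It ends with a reaction energy in free energy (low modes after Grimme, 1 M) between the separate, relaxed molecules of the two sides at ωB97M-V/def2-TZVP//B3LYP-D3(BJ)/def2-SVP in the gas phase that comes to -21.1 kcal/mol.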